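The bonds to make and break in `CO[C:3]1=[C:4](OC)[C@H:2](c2ccco2)[C:1]1=O>>CO[C:3](/[C:4](OC)=[CH:2]/c1ccco1)=[C:1]=O` are these: C1-C2 breaks, C1-C3 rises to a double bond, C4-C2 rises to a double bond and C3-C4 drops to a single bond. As drawn, from left to right, this step is an electrocyclic ring opening of a cyclobutenone to a vinylketene. The reactant is a ring of four carbon atoms, with a ketone group and a carbon-carbon double bond in the ring. C1 is the ketone carbon, double-bonded to oxygen and joined to C2 and C3. C3 and C4 are the two ends of the ring double bond, and each carries a methoxy group. C2 is the stereocentre as drawn: it bears one hydrogen and a furan ring, attached through the furan carbon next to the furan oxygen. The product is an open chain. At one end stands the ketene unit, in which C1 has two neighbours, oxygen and C3, with a double bond to each. At the other end C2 is an alkene carbon bearing hydrogen and the furan ring, and the stereocentre is gone. The C4-C2 double bond is drawn with a fixed configuration. One set of geometries, optimised at B3LYP-D3(BJ)/def2-SVP, serves both levels; each reaction energy is taken between the minima at the two ends of the path; electronic energies in the gas phase are used throughout. The reaction energy of this step is 10.8 kcal/mol at B3LYP-D3(BJ)/def2-SVP, 15.2 kcal/mol at ωB97M-V/def2-TZVP, a shift of +4.4 kcal/mol. Over 127 counted steps of this class, the median shift is +3.3 kcal/mol and eight of ten fall between +1.9 kcal/mol and +5.0 kcal/mol; among those counted, this step lies inside that span. Given a further step of the class, add 3.3 kcal/mol to the value at B3LYP-D3(BJ)/def2-SVP, and the result estimates its reaction energy at ωB97M-V/def2-TZVP, give or take 1.7 kcal/mol, as far as that span reaches from the median; the margin is on the shift between the two levels alone, not on how accurate either level is. For this step the rule yields 10.8 kcal/mol plus 3.3 kcal/mol, that is 14.1 kcal/mol, against 15.2 kcal/mol at ωB97M-V/def2-TZVP; the difference, 1.1 kcal/mol, is inside the margin.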